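Two bonds have to be made in `c1ccc([N-:5][N+:3]#[CH:1])cc1.CN(C)[C:8]#[N:9]>>CN(C)[c:8]1[n:5](-c2ccccc2)[n:3][cH:1][n:9]1`: C1-N9 and N5-C8. Each of them joins an atom of one molecule to an atom of the other. The step drawn here, read from left to right, is a 1,3-dipolar cycloaddition of a nitrile imine to a nitrile.

The molecule on the left of the plus sign is the nitrile imine, built on a chain of three atoms: C1, N3 and N5. C1 carries one hydrogen and is drawn with a triple bond to N3. N3 carries the formal positive charge. N5 carries the formal negative charge and is bonded to N3 and to a phenyl group. The two formal charges cancel, and the molecule as a whole is neutral. The second molecule is the nitrile, with C8 and N9 joined by a triple bond as drawn. C8 bears a dimethylamino group, attached through its nitrogen, and N9 is the terminal atom, with nothing else bonded to it.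

The new bond C1-N9 links the hydrogen-bearing carbon of the nitrile imine to the terminal nitrogen of the nitrile. The new bond N5-C8 links the phenyl-bearing nitrogen to the carbon that holds the dimethylamino group. These two links close a ring of five atoms in the product, a triazole, and the ring runs C1, N3, N5, C8, N9. Three of these atoms come from the nitrile imine and two from the nitrile.

No bond is lost in this step: every pair of atoms joined in the reactants stays joined in the product. C1-N3 and N9-C8 are triple as drawn on the left, and on the right each is a bond of the ring. N3-N5 lies in that ring as well. In the product, the phenyl group stands on N5, the dimethylamino group on C8 and the hydrogen on C1, while N3 and N9 carry no substituent. The phenyl group and the dimethylamino group therefore sit on neighbouring ring atoms.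

A path was followed from the saddle point, where the reacting atoms form a ring of five atoms, down to both ends.

At B3LYP-D3(BJ)/def2-SVP in the gas phase: electronic energies, counted from the complex of the two partners; a bond's progress is the share made of its change in Wiberg bond order between the path's two ends. 12.5 kcal/mol is the barrier, -70.5 kcal/mol the reaction energy. The saddle point in numbers: C1-N9 1.97 Å (bond order 0.35) and N5-C8 2.77 Å (bond order 0.07). On the mean the two forming bonds have come 17% of their way at the saddle point; the 47 steps of its class computed alike show a median of 17%, eight of ten between 15% and 18%: this step lies at that median. These steps split at their median reaction energy, -78.0 kcal/mol: the more downhill half has its saddle points at a median of 17%, the other half at 17%: within a point of each other: in this class the two halves do not part; this step is of the less downhill half. Beside two other classes computed alike, from the most downhill on, each with its median reaction energy and the median of how far the bonds have come at its saddle points: this step's own class, 47 steps: -78.0 kcal/mol, 17%; 337 steps of the kind a retro-Diels-Alder loss of dinitrogen from a 3,6-dihydropyridazine to a diene: -31.5 kcal/mol, 39%; 135 steps of the kind a 1,3-borotropic shift of an allylboron compound: +4.5 kcal/mol, 54%. In this step's class the bonds have come within 2 points of the class's median in eight of ten or more of the steps: so much to allow for on a next step of the class.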